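Let us list the bonds that change, and you can follow them on `N[C:4](CN1C[CH2:3]1)=[O:7]>>N[C@@:4]1([OH:7])CN2C[C@H:3]21`. C4-C3 forms. O7-H3 forms. C3-H3 breaks. The double bond C4-O7 drops to a single bond.

Who are these atoms? In the reactant `N[C:4](CN1C[CH2:3]1)=[O:7]`, C4 is the carbonyl carbon of the amide group and O7 is its oxygen. C3 is a carbon of the three-membered ring that holds the nitrogen, and H3 is a hydrogen on it. A methylene group links C4 to the ring nitrogen, and that nitrogen is bonded to C3. What does the new carbon-carbon bond do, then? It closes a second ring, made of C4, the methylene carbon, the nitrogen and C3, so the product `N[C@@:4]1([OH:7])CN2C[C@H:3]21` is bicyclic. The former carbonyl carbon now carries a hydroxyl group beside the amino group.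

All four changes belong to the same step. At the saddle point the reacting atoms C3, H3, O7 and C4 form a ring of four atoms. The hydrogen leaves C3 for O7 while C3 bonds to C4.

Now you need an energy, and an energy needs a convention. Here it is: what follows is electronic energy at B3LYP-D3(BJ)/def2-SVP in the gas phase wherever nothing else is named, with each barrier counted from the minimum at the reactant end of the path. How high is the saddle point above the reactant? The calculation gives an 80.9 kcal/mol barrier in electronic energy above the minimum at the reactant end of the path at B3LYP-D3(BJ)/def2-SVP in the gas phase. And where does the product lie? The calculation gives a reaction energy of 35.7 kcal/mol in electronic energy between the minima at the two ends of the path at B3LYP-D3(BJ)/def2-SVP in the gas phase.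

A barrier is always a barrier at some level. How does this one move when the level changes and the structures stay as optimised? Take the same functional and basis set minus the added correction as your opening case: going from B3LYP-D3(BJ)/def2-SVP to B3LYP/def2-SVP//B3LYP-D3(BJ)/def2-SVP, in electronic energy in the gas phase, moves the barrier, counted from the minimum at the reactant end of the path, by 0.6 kcal/mol, which counts as about the same. For the product end, this calculation gives a reaction energy of 36.1 kcal/mol in electronic energy between the minima at the two ends of the path at B3LYP/def2-SVP//B3LYP-D3(BJ)/def2-SVP in the gas phase.

Next you change both functional and basis set. As for the barrier, going from B3LYP-D3(BJ)/def2-SVP to M06-2X/def2-TZVP//B3LYP-D3(BJ)/def2-SVP, in electronic energy in the gas phase, moves the barrier, counted from the minimum at the reactant end of the path, by 0.9 kcal/mol, which counts as about the same. The calculation then gives a reaction energy of 29.7 kcal/mol in electronic energy between the minima at the two ends of the path at M06-2X/def2-TZVP//B3LYP-D3(BJ)/def2-SVP in the gas phase.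

One functional remains, in the same basis set as the previous one. For it, going from B3LYP-D3(BJ)/def2-SVP to ωB97M-V/def2-TZVP//B3LYP-D3(BJ)/def2-SVP, in electronic energy in the gas phase, lowers the barrier, counted from the minimum at the reactant end of the path, by 1.2 kcal/mol. The product end comes out as a reaction energy of 28.7 kcal/mol in electronic energy between the minima at the two ends of the path at ωB97M-V/def2-TZVP//B3LYP-D3(BJ)/def2-SVP in the gas phase.

What do the four barriers look like side by side? In the calculation, with the saddle point and the minima on both sides kept as optimised at B3LYP-D3(BJ)/def2-SVP, the barrier in electronic energy above the minimum at the reactant end of the path in the gas phase comes to 81.5 kcal/mol at B3LYP/def2-SVP, 81.7 kcal/mol at M06-2X/def2-TZVP, 79.7 kcal/mol at ωB97M-V/def2-TZVP and 80.9 kcal/mol at B3LYP-D3(BJ)/def2-SVP.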